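What can be trusted before any calculation is the drawing, so that comes first: `CC[S@:3](=O)[O:8][CH2:5][C:6](C)=[CH2:1]>>CC[S:3](=O)([CH2:1][C:6](C)=[CH2:5])=[O:8]`. S3 carries an ethyl group and a doubly bonded oxygen, and it is single-bonded to O8. O8 links S3 to the methylene carbon C5. C5 is joined to C6, which bears a methyl group and the double bond to the terminal methylene carbon C1. The step drawn here, read from left to right, is a [2,3] rearrangement of an allyl sulfinate to an allyl sulfone.

The drawing fixes the bookkeeping. C1-S3 forms and C5-O8 breaks. C6-C5 rises to a double bond, C1-C6 drops to a single bond, and O8-S3 rises to a double bond. The drawing leaves the sequence open. Does C5-O8 go before C1-S3 forms, or do they change at one pace? Does anything stop between the two structures?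

On that last question, the path runs in one stage. At the transition state the reacting atoms form a ring of five atoms. How long are the two bonds at that point? The optimised structure has C1-S3 at 2.56 Å and C5-O8 at 2.09 Å at the transition state. Those lengths need reference points, and the path supplies C5-O8 at 1.43 Å at the reactant end of the path and C1-S3 at 1.84 Å at the product end of the path.

A carbon-oxygen bond and a carbon-sulfur bond join different atoms, and a common scale is needed to compare them. Here charges are IAO charges and bond orders are Wiberg bond orders in the IAO basis, at B3LYP-D3(BJ)/def2-SVP. Which of the two has come further? C5-O8 stands at 64% of its change in bond order at the transition state, and C1-S3 stands at 29% of its change in bond order. Along the path C1-S3 lags behind C5-O8. Their relative pace carries a number too: a synchronicity of 0.62 at the transition state. Where, then, does the saddle point lie between reactant and product? The two forming and breaking bonds have made 46% of their change in bond order on average at the transition state, and this is a central transition state.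

What of the bonds among the three carbons? The saddle point holds a C6-C5 bond order of 1.41 at the transition state and a C1-C6 bond order of 1.48. Which atoms carry the change in charge as C5-O8 opens? The calculation sets a charge of -0.57 e on O8 at the reactant end of the path beside a charge of -0.76 e on O8 at the transition state. For the carbon on the other side of that bond, the comparison is a charge of -0.05 e on C5 at the reactant end of the path against a charge of -0.12 e on C5 at the transition state.

Only now comes the cost. The level is ωB97X-D/def2-SVP//B3LYP-D3(BJ)/def2-SVP in the gas phase, the energies are given in electronic energy and a barrier is counted from the reactant at its lowest located minimum, unless something else is named. How high is the saddle point? The climb comes out as a 43.2 kcal/mol barrier in electronic energy above the reactant at its lowest located minimum at ωB97X-D/def2-SVP//B3LYP-D3(BJ)/def2-SVP in the gas phase. And where does the step end? The computed path closes with a reaction energy that comes to -0.9 kcal/mol in electronic energy between the reactant and the product, each at its lowest located minimum at ωB97X-D/def2-SVP//B3LYP-D3(BJ)/def2-SVP in the gas phase. A basis as small as def2-SVP describes oxidised sulfur poorly. This step's barrier is better taken from ωB97M-V/def2-TZVP, which on the same geometries gives 37.8 kcal/mol. For steps of this kind ωB97M-V/def2-TZVP puts the reaction energy about 12 kcal/mol lower than ωB97X-D/def2-SVP does, which would make it about -13 kcal/mol for this step.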